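The first look goes to the drawing `CC(C)/[CH:6]=[S+:9]/[O-:2].C[C:1]#[C:4]C(F)F>>CC(C)[C@H:6]1[S:9][O:2][C:4](C(F)F)=[C:1]1C`. The forecaster thought of three atoms of one molecule adding across the triple bond of the other in a single act. As drawn, from left to right, this step is a 1,3-dipolar cycloaddition of a sulfine (a thiocarbonyl oxide) to an alkyne. Partner A is `CC(C)/[CH:6]=[S+:9]/[O-:2]`, which bears O2, C6 and S9, and partner B is `C[C:1]#[C:4]C(F)F`, which bears C1 and C4.

In the drawing, S9 stands between C6 and O2. C6 carries the isopropyl group, C1 carries a methyl group and C4 carries the difluoromethyl group. Two bonds form, C6-C1 and O2-C4, and they close a ring of five atoms. In that drawn ring C1-C4 drops to a double bond and C6-S9 drops to a single bond.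

The forecaster reasoned, probably mistakenly, that the difluoromethyl group would make C4 the electrophilic end of the alkyne; such a group usually makes the far carbon, here C1, the electrophilic end. It expected the methyl group to leave C1 comparatively rich in electrons, which is probably mistaken too, as a methyl group tends to enrich the far carbon, here C4. The forecaster judged the oxygen to be the nucleophilic end of the sulfine, so that O2 should reach toward C4 with the greater progress. It reasoned that a carbon-oxygen contact would also be shorter than a carbon-carbon contact at equal fractional progress. The C6-C1 distance was thought to stay noticeably longer than the O2-C4 distance.

For the height of the barrier, the forecaster judged a sulfine to be a weak dipole. It thought an alkyne a poorer partner than an alkene. The difluoromethyl group should help somewhat, and the isopropyl group should add a small cost. The forecaster concluded that the barrier would remain accessible. It concluded too that the transition state would be central, roughly midway along the path.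

The calculation now takes over. For all that comes next, the level is M06-2X/def2-TZVP//B3LYP-D3(BJ)/def2-SVP in the gas phase and the energies are given in electronic energy, unless something else is named; a barrier is counted from the complex of the two partners. The saddle point between the two ends of the path has a single imaginary frequency of 404i cm-1, and along the path the bonds change in one stage. The height of that saddle point comes out as a 25.5 kcal/mol barrier in electronic energy above the complex of the two partners at M06-2X/def2-TZVP//B3LYP-D3(BJ)/def2-SVP in the gas phase. The blind forecast of 25.0 kcal/mol for the barrier in electronic energy above the complex of the two partners at M06-2X/def2-TZVP//B3LYP-D3(BJ)/def2-SVP in the gas phase came out 0.5 kcal/mol too low, which counts as a hit. The path ends in the ring, with a reaction energy of -47.8 kcal/mol in electronic energy between the minima at the two ends of the path at M06-2X/def2-TZVP//B3LYP-D3(BJ)/def2-SVP in the gas phase.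

The frontier levels of the two partners come next. Partner A has the HOMO of partner A at -6.6 eV at B3LYP-D3(BJ)/def2-SVP and the LUMO of partner A at -1.9 eV at B3LYP-D3(BJ)/def2-SVP. Partner B has the HOMO of partner B at -7.8 eV at B3LYP-D3(BJ)/def2-SVP and the LUMO of partner B at 0.2 eV at B3LYP-D3(BJ)/def2-SVP. Between the two molecules, the gap from the HOMO of partner B to the LUMO of partner A at B3LYP-D3(BJ)/def2-SVP, 5.9 eV, is smaller than the gap from the HOMO of partner A to the LUMO of partner B at B3LYP-D3(BJ)/def2-SVP, 6.9 eV.

The geometry of the new bonds can now be read along the path. The new carbon-carbon bond spans C6-C1 at 1.52 Å at the product end of the path and C6-C1 at 2.27 Å at the transition state. On this distance, the forecast of 2.30 Å for C6-C1 came out 0.03 Å too long, which counts as a hit. Its carbon-oxygen counterpart spans O2-C4 at 1.36 Å at the product end of the path and O2-C4 at 2.11 Å at the transition state. The forecast of 2.05 Å for O2-C4 came out 0.06 Å too short, which counts as a hit.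

Distances alone leave open how far the electrons have moved. For that question, by bond order is meant the Wiberg bond order in the IAO basis, by charge the IAO charge, at B3LYP-D3(BJ)/def2-SVP. The two new contacts carry C6-C1 with a bond order of 0.33 at the transition state and O2-C4 with a bond order of 0.30. Within the partners, the three other bonds on the list show C6-S9 with a bond order of 1.35, C1-C4 with a bond order of 2.42 and S9-O2 with a bond order of 1.14. Measured against the ring, C6-C1 has covered 33% of the way to its product bond order, and O2-C4 has covered 28% of the way to its product bond order. The two forming bonds have made 30% of their change in bond order on average. The structure has a synchronicity of 0.93 at the transition state. In the motion across the saddle point, of the stretching of the two forming bonds in the imaginary mode, C6-C1 makes up 57%, and of the stretching of the two forming bonds in the imaginary mode, O2-C4 makes up 43%. As to the place of this structure on the path, the blind forecast that the transition state would be central does not hold: this is an early transition state.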